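Let us put `C[C:6]([O:4][C@H:5](OC(F)(F)F)[CH:3]=[CH2:7])=[CH2:8]` on the board and read what sits where. O4 is the ether oxygen in the middle. On one side it is bonded to C6, which carries a methyl group and the methylene end C8. On the other side it is bonded to C5, a stereocentre that bears one hydrogen, a trifluoromethoxy group and the vinyl group made of C3 and C7. Counting along the chain we have C8, C6, O4, C5, C3, C7, with a methylene group at either end.

The product is `C[C:6](=[O:4])[CH2:8][CH2:7]/[CH:3]=[CH:5]\OC(F)(F)F`. Reading the two drawings against each other, C8-C7 forms and O4-C5 breaks. C6-O4 rises to a double bond, giving the ketone, and C5-C3 rises to a double bond, giving the enol ether that keeps the trifluoromethoxy group on C5. C8-C6 drops to a single bond, and C3-C7 drops to a single bond. At the saddle point the reacting atoms form a ring of six atoms, and the optimised structure has it in a boat shape.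

That saddle point and the minima on both sides were optimised at B3LYP-D3(BJ)/def2-SVP; every other level we write down is a single point on those geometries. We need one convention for the board: what follows is electronic energy at B3LYP-D3(BJ)/def2-SVP in the gas phase wherever nothing else is named, with each barrier counted from the reactant at its lowest located minimum.

How high is the barrier at the geometry's own level? The calculation finds a 29.3 kcal/mol barrier in electronic energy above the reactant at its lowest located minimum at B3LYP-D3(BJ)/def2-SVP in the gas phase. What does the step release? We write beside it a reaction energy in electronic energy between the separate, relaxed molecules of the two sides at B3LYP-D3(BJ)/def2-SVP in the gas phase that comes to -18.5 kcal/mol.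

Now the open question for this one saddle point: what number does each of the other levels give, and which way does it shift? We begin with the level nearest in name, for which we obtain a 31.4 kcal/mol barrier in electronic energy above the reactant at its lowest located minimum at B3LYP/6-31G(d)//B3LYP-D3(BJ)/def2-SVP in the gas phase. As for the shift, going from B3LYP-D3(BJ)/def2-SVP to B3LYP/6-31G(d)//B3LYP-D3(BJ)/def2-SVP, in electronic energy in the gas phase, raises the barrier, counted from the reactant at its lowest located minimum, by 2.1 kcal/mol.

Next come the two levels that share one functional name. The single point with the SVP basis yields a 31.6 kcal/mol barrier in electronic energy above the reactant at its lowest located minimum at PBE0-D3(BJ)/def2-SVP//B3LYP-D3(BJ)/def2-SVP in the gas phase. With its partner, going from B3LYP-D3(BJ)/def2-SVP to PBE0-D3(BJ)/def2-TZVP//B3LYP-D3(BJ)/def2-SVP, in electronic energy in the gas phase, raises the barrier, counted from the reactant at its lowest located minimum, by 2.0 kcal/mol.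

Two levels remain, both with the same basis set name. For one of them, going from B3LYP-D3(BJ)/def2-SVP to ωB97X-D/6-311+G(d,p)//B3LYP-D3(BJ)/def2-SVP, in electronic energy in the gas phase, raises the barrier, counted from the reactant at its lowest located minimum, by 5.6 kcal/mol. For the other, the board gets a 35.5 kcal/mol barrier in electronic energy above the reactant at its lowest located minimum at M06-2X/6-311+G(d,p)//B3LYP-D3(BJ)/def2-SVP in the gas phase.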